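For the step `c1ccc(C[S:9][O:1][CH2:2][C:6]#[CH:3])cc1>>c1ccc(C[S@:9]([CH:3]=[C:6]=[CH2:2])=[O:1])cc1`, which bonds change, what stands at the reacting atoms, and what barrier does the calculation give? C3-S9 has to be made and C2-O1 has to be broken. The step drawn here, read from left to right, is a [2,3]-sigmatropic rearrangement of a propargylic sulfenate to an allenyl sulfoxide.

The reactant is built on a two-coordinate sulfur. S9 bears a benzyl group and O1, and O1 bears C2, a methylene carbon. C2 is joined to C6, and C6 is joined by a triple bond to C3, the terminal alkyne carbon, which carries one hydrogen. The reacting atoms thus lie in an open chain running S9, O1, C2, C6, C3, so the two ends of that chain, S9 and C3, are the atoms that become bonded. The benzyl group, a methylene carbon linking S9 to a phenyl ring, stands on S9 in both structures, and none of its bonds is among those that change. C2 carries two hydrogens and no other substituent, and C6 carries no hydrogen. At the saddle point the reacting atoms form a ring of five atoms.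

Besides the bond made and the bond broken, three bonds change their order: C6-C2 rises to a double bond, O1-S9 rises to a double bond, and C3-C6 drops to a double bond. The product `[CH2:2]=[C:6]=[CH:3][S@:9](=[O:1])Cc1ccccc1` is a sulfoxide with an allenyl group: S9 now bears O1, the benzyl group and C3, with one configuration drawn at S9, and C3 bears S9, its hydrogen and the allene chain that ends in C2.

Barriers from the reactant at its lowest located minimum, in electronic energy, in the gas phase, on geometries optimised at B3LYP-D3(BJ)/def2-SVP. The barrier of this step: 25.0 kcal/mol at B3LYP/def2-SVP; 21.4 kcal/mol at B3LYP-D3(BJ)/def2-SVP; the move, -3.6 kcal/mol. For that change the class's median is -2.3 kcal/mol over 65 steps computed alike; eight of ten lie between -4.0 kcal/mol and -0.8 kcal/mol; this step lies inside that span. Add the class's median to a barrier at B3LYP/def2-SVP: in eight of ten or more of these steps the sum lay within 1.7 kcal/mol of the barrier at B3LYP-D3(BJ)/def2-SVP; on a next step of the class allow for as much. On this step itself 25.0 kcal/mol with the median added gives 22.7 kcal/mol, 1.3 kcal/mol from the 21.4 kcal/mol at B3LYP-D3(BJ)/def2-SVP: within that allowance; taken as it is, the barrier at B3LYP/def2-SVP misses that at B3LYP-D3(BJ)/def2-SVP by 3.6 kcal/mol; this step is one of the 65 steps counted.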